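Here is the reaction as drawn: `O=[C:2]=[C:3](C1OCCO1)/[CH:6]=[CH:5]\[CH:8]=[CH2:4]>>O=[C:2]1[CH2:4][CH:8]=[CH:5][CH:6]=[C:3]1C1OCCO1`. Start with what sits on each carbon of the chain. C2 is a ketene carbon: it carries the oxygen and is double-bonded to C3 as well. C3 carries a five-membered cyclic acetal, a ring of three carbons and two oxygens, attached through the carbon that stands between the two oxygens. C3 also carries the rest of the chain, which runs through C6, C5 and C8 and ends at C4, a methylene end with two hydrogens. C6, C5 and C8 each bear one hydrogen. The double bond C6-C5 is drawn cis, with C3 and C8 on the same side of it. C2 and C4 are the two ends of the six-carbon chain.

Now read across the arrow. C2-C4 forms, a new single bond, and it closes a six-membered ring of carbons: C2, C3, C6, C5, C8 and C4. C2 is now a ketone carbon, still holding its oxygen, with C3 and C4 as neighbours. C2-C3 drops to a single bond, and C3-C6 rises to a double bond. C6-C5 drops to a single bond, C5-C8 rises to a double bond, and C8-C4 drops to a single bond. C4 keeps its two hydrogens and is now the ring methylene between C2 and C8. No hydrogen moves, no atom leaves, and the acetal ring comes through as drawn, so reactant and product are isomers. Counting the carbon-carbon links, three double bonds go in; two double bonds and one new single bond come out.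

No structure was relaxed in a solvent: each number there rests on single points at the gas-phase geometries and is set against the gas phase; energies are electronic, at B3LYP-D3(BJ)/def2-SVP, the barrier counted from the minimum at the reactant end of the path; 0.5 kcal/mol or less counts as about the same. In the calculation, this ring closure has a barrier of 8.0 kcal/mol in the gas phase. With the conductor-like model, acetonitrile lowers the barrier by 1.2 kcal/mol; toluene lowers it by 0.7 kcal/mol. With SMD, acetonitrile lowers the barrier by 1.2 kcal/mol; toluene lowers it by 0.6 kcal/mol. Which of the two continuum models is used, the conductor-like one or SMD, moves the barrier by no more than 0.5 kcal/mol for either solvent. By charge is meant the IAO charge. The labelled atoms are the six chain carbons C2, C3, C6, C5, C8 and C4 as drawn, and the bonds that change at them are C2-C4, which forms, C3-C6 and C5-C8, which rise to double bonds, and C2-C3, C6-C5 and C8-C4, which drop to single bonds. The labelled atoms bear 0.14 e less charge, whatever its sign, at the transition state than at the reactant end of the path. Take 100 steps computed alike whose labelled atoms bear over 0.10 e less charge, signs aside, at the transition state: acetonitrile in the conductor-like model lowers the barrier in 31 of them, leaves it about the same in 35 and raises it in 34; this step is among the 31 with the lower barrier; in SMD acetonitrile lowers this step's barrier.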